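`C=[N+:8](/C(O)=[C-:2]/C)[CH3:1]`

Note to self, drawing first: N8 carries a methyl group, a methylene end and the carbon bearing the hydroxyl group, and C2 carries a methyl group of its own and is double-bonded to that same hydroxyl-bearing carbon, in `C=[N+:8](/C(O)=[C-:2]/C)[CH3:1]>>C=[N:8]C(O)=[C:2](C)[CH3:1]`. A class here gathers steps in which the same bonds change; in this step a carbon-carbon bond forms and a carbon-nitrogen bond breaks; its fellow members are steps that start from one molecule, from a public data set, recomputed here. The class takes in which changing bonds share an atom and leaves out all else in a structure; in size the members go up to 10 non-hydrogen atoms.

The reactant is a single molecule, neutral overall, with two formal charges: N8 is positive and C2 is negative. N8 has three neighbours, with its double bond going to the methylene end. C1 is the carbon of the methyl group on N8, with three hydrogens on it. C2 has two neighbours as drawn: the hydroxyl-bearing carbon and its methyl group. That hydroxyl-bearing carbon links N8 to C2, with one atom between the two ends of the change. C1 is the atom shared by the two changing bonds: C1-N8 breaks and C1-C2 forms, in the same step. The methyl group on N8 is the one that changes partner. New in the product are the C1-C2 bond, a C2 with two methyl groups and no formal charge, and an N8 with two neighbours and no formal charge.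

Measured from the minimum at the reactant end of the path, the two barriers share one level, B3LYP-D3(BJ)/def2-SVP in the gas phase, which also gave geometries and harmonic frequencies; in this class one molecule passes through the saddle point. To the electronic barrier is added the change in zero-point energy, the energy that a molecule's vibrations keep even at absolute zero. For this step the calculation gives 43.9 kcal/mol in electronic energy and 41.0 kcal/mol with zero-point energy: its correction is -2.9 kcal/mol. Among 135 steps of this class the correction runs from -2.8 kcal/mol to -1.0 kcal/mol in four cases of five, with -1.7 kcal/mol as its median; the step told here lies under that range. Taking 1.7 kcal/mol off the electronic barrier of each of these steps gave the one with zero-point energy to within 1.1 kcal/mol in at least four cases in five: the margin to keep. Checked on this step itself: 42.2 kcal/mol from the rule, 41.0 kcal/mol from the calculation, a distance of 1.2 kcal/mol, outside the margin.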